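As drawn, the reactant `FC(F)(F)[n:8]1[n:6][n:2][c:9](-c2ccccc2)[n:4]1` carries two substituents on its ring, and each stands on an atom that takes part in the reaction. A trifluoromethyl group is bonded through its carbon to N8, and a phenyl group is bonded to C9. The ring has five members, four nitrogens and one carbon, and its atoms run N8, N6, N2, C9, N4 and back to N8. N8 has the ring neighbours N6 and N4, and C9 has the ring neighbours N2 and N4. N4 is bonded to both substituted atoms and carries no group of its own. N6 and N2 are bonded to each other and carry no group either, which makes them the unsubstituted part of the ring.

The reaction as drawn, `FC(F)(F)[n:8]1[n:6][n:2][c:9](-c2ccccc2)[n:4]1>>FC(F)(F)[N-:8][N+:4]#[C:9]c1ccccc1.[N:6]#[N:2]`, opens this ring and removes two of its atoms. C9-N2 and N8-N6 break, and N6 and N2 leave as dinitrogen, `[N:6]#[N:2]`. N6-N2 is a ring bond in the reactant and a triple bond in that small molecule. The other three ring atoms stay connected as the open chain N8, N4, C9 of the product `FC(F)(F)[N-:8][N+:4]#[C:9]c1ccccc1`, in which C9-N4 is drawn as a triple bond. No bond forms between atoms that were unconnected in the reactant. The trifluoromethyl group stays on N8, which is drawn with a formal negative charge and has N4 as its other neighbour. N4 stands in the middle of the chain with a formal positive charge and still carries no substituent. The phenyl group stays on C9, at the other end of the chain.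

39 reactions that we have computed ourselves make up a card of this reaction's class: each, as drawn, a loss of dinitrogen from a 2,5-disubstituted tetrazole to a nitrile imine, each with a path that joins its two ends; all of them have an acceptor group, an alkyl group or a substituted alkyl group as their varied group. The level is ωB97M-V/def2-TZVP//B3LYP-D3(BJ)/def2-SVP in the gas phase, the energies are electronic, and a barrier counts from the minimum at the reactant end of the path. From 45.7 kcal/mol to 52.9 kcal/mol run the middle eight tenths of the card's barriers; the median of all is 51.5 kcal/mol. The card's test on itself: each member is left out in turn and given the median of the others; the mean absolute error is 2.3 kcal/mol, and 79% of the estimates lie within two kcal/mol. This reaction's own estimate, made without it, is 51.5 kcal/mol. Its calculated barrier is 37.2 kcal/mol. Among the card's barriers this one lies under the lower end of the span that holds eight of ten. The estimate missed by 14.3 kcal/mol, too high; that is larger than the card's mean error of 2.3 kcal/mol. At the saddle point, C9-N2 measures 1.78 Å to 1.83 Å in eight of ten of the card's reactions, 1.81 Å by the card's estimate and 1.75 Å in the calculation; N8-N6 measures 2.13 Å to 2.26 Å in eight of ten of the card's reactions, 2.16 Å by the card's estimate and 2.21 Å in the calculation. Judged by how far the bond changes have come, the transition state is late.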